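`N[C:9](O)=[O:8].C[O:6][CH3:2]`

Which bonds among O6, C9, C2 and O8 have to be made and broken in `N[C:9](O)=[O:8].C[O:6][CH3:2]>>C[O:6][C:9](N)(O)[O:8][CH3:2]`, and how high is the barrier of this step? Two carbon-oxygen bonds form, a carbon-oxygen bond breaks and a carbon-oxygen double bond becomes a single bond: this step and the other members of its class, steps that start from two molecules, taken from a public data set and computed anew, share this pattern of bonds. For the class it counts which bonds change and which of them share an atom, nothing else in the molecules; no member has more than 10 non-hydrogen atoms. One reactant, `N[C:9](=[O:8])O`, is carbamic acid. Its C9 is a carbonyl carbon: it bears an amino group and a hydroxyl group and is double-bonded to O8. The other reactant, `C[O:6][CH3:2]`, is dimethyl ether. Its O6 bears two methyl groups, and the labelled one has C2 as its carbon. The ether oxygen O6 has to reach the carbonyl carbon, and O6-C9 forms. The methyl group of C2 changes its oxygen: C2-O6 breaks and C2-O8 forms. C9-O8 drops to a single bond. At the saddle point the reacting atoms C9, O6, C2 and O8 form a ring of four atoms. Two molecules become one in the product, `C[O:6][C:9](N)(O)[O:8][CH3:2]`. Its new bonds are O6-C9 and C2-O8: C9 now bears four single bonds, to the amino group, the hydroxyl group and two methoxy groups, and O8 now bears C2 in place of its double bond to C9. On geometries from B3LYP-D3(BJ)/def2-SVP throughout: electronic energies in the gas phase, with barriers from the separated molecules. At B3LYP-D3(BJ)/def2-SVP this step's barrier is 79.5 kcal/mol, at ωB97M-V/def2-TZVP 81.4 kcal/mol: a move by +1.9 kcal/mol. Eight of ten of the 102 steps of its class computed alike show a move between +1.4 kcal/mol and +4.6 kcal/mol, with a median of +2.9 kcal/mol: this step lies inside that span. The rule to carry over to a next step of this class computed alike: barrier at B3LYP-D3(BJ)/def2-SVP plus the class's median gives the barrier at ωB97M-V/def2-TZVP, within 1.7 kcal/mol for eight of ten or more of the steps counted. With nothing added this step's barriers at B3LYP-D3(BJ)/def2-SVP and at ωB97M-V/def2-TZVP lie 1.9 kcal/mol apart; once the median is added the distance is 1.0 kcal/mol (the sum: 82.4 kcal/mol): within the allowance. The 102 steps counted include this step.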